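`[NH:3]=[CH2:8].C=[C:9]=[C:6](C)[CH2:5]N`

An amino group sits on C5 and a methyl group on C6 in the step `[NH:3]=[CH2:8].C=[C:9]=[C:6](C)[CH2:5]N>>C=[C:9](/[C:6](C)=[CH:5]\N)[CH2:8][NH2:3]`. Its class: steps of two public data sets, computed anew, in which bonds between the same elements form, break and change their order in the same pattern. One partner, `[CH2:8]=[NH:3]`, is methanimine: C8 is an unsubstituted methylene end, double-bonded to N3, and N3 bears one hydrogen. The other partner, `C=[C:9]=[C:6](C)[CH2:5]N`, is an allene. Its middle carbon, C9, stands between a terminal methylene group and C6, with a double bond to each. C6 carries the methyl group and a single bond to C5. C5 is a saturated carbon that bears the amino group and two hydrogens, one of which is H5. Two bonds form and one breaks. C8-C9 forms, joining the imine carbon to the middle carbon of the allene. N3-H5 forms and C5-H5 breaks, so H5 passes from C5 to the imine nitrogen. C8-N3 drops to a single bond. C9-C6 drops to a single bond, and C6-C5 rises to a double bond. The double bond from C9 to its terminal methylene group stands in both the reactant and the product as drawn. At the saddle point the reacting atoms form a ring of six atoms: N3, C8, C9, C6, C5 and H5. The product `C=[C:9]([CH2:8][NH2:3])/[C:6](C)=[CH:5]\N` is a conjugated diene: the new C8-C9 bond gives C9 an aminomethyl group, in which N3 now bears two hydrogens, and C5 now bears the amino group, one hydrogen and a double bond to C6. On geometries from B3LYP-D3(BJ)/def2-SVP throughout: electronic energies in the gas phase, with barriers from the separated molecules. +1.1 kcal/mol: by so much this step's barrier moves from M06-2X/def2-TZVP, 28.9 kcal/mol, to ωB97M-V/def2-TZVP, 30.0 kcal/mol. The 52 steps of its class computed alike show +1.4 kcal/mol in the median for that change, eight of ten between +0.3 kcal/mol and +2.1 kcal/mol: this step lies inside that span. For a next step of this class computed alike: add the class's median to the barrier at M06-2X/def2-TZVP and allow for 1.1 kcal/mol: in eight of ten or more of these steps the sum lay that near the barrier at ωB97M-V/def2-TZVP. This step's own sum, 30.3 kcal/mol, misses its barrier at ωB97M-V/def2-TZVP by 0.3 kcal/mol: within the allowance; with nothing added the two barriers lie 1.1 kcal/mol apart; this step is itself among the 52 steps counted.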